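`O=[C:7]1[O:9][CH2:6][C@@H:1]1c1ncco1>>O=[C:7]=[O:9].c1coc([CH:1]=[CH2:6])n1`

`O=[C:7]1[O:9][CH2:6][C@H:1]1c1ccccn1>>O=[C:7]=[O:9].c1ccc([CH:1]=[CH2:6])nc1`

The two reactions shown share their class: either one, taken from left to right as drawn, is a loss of carbon dioxide from a beta-lactone ([2+2] cycloreversion to an alkene).

The two structures differ at one place: the oxazol-2-yl member carries an oxazol-2-yl group on C1, where the 2-pyridyl member carries a 2-pyridyl group. In the oxazol-2-yl member, the atom bonded to C1 is the ring carbon between the nitrogen and the oxygen of the five-membered oxazole ring; in the 2-pyridyl member, it is the ring carbon next to the nitrogen of the six-membered pyridine ring. The left-hand side of each reaction holds one molecule, with a four-membered ring running C1, C7, O9, C6 and back to C1. The right-hand side holds two molecules: carbon dioxide, which contains C7 and O9, and an alkene, which contains C1 and C6. In both members, C1-C7 and C6-O9 break. C1-C6 rises to a double bond, and O9-C7 rises to a double bond. The varied group therefore stands directly on an atom whose bonds change, on each side of the reaction: on the left, C1 is a ring carbon of the lactone; on the right, it is the alkene carbon joined to the methylene end, C6.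

Reaction energies are ranked with their signs, the more negative being the lower, and not ranked at 1.0 kcal/mol or less apart; reactants and products keep their gas-phase structures, and the solvent model is applied to these in a single-point calculation; the level B3LYP-D3(BJ)/def2-SVP and electronic energy are common to the four reaction energies; for both members the reaction energy is taken between the separate, relaxed molecules of the two sides, right-hand side less left-hand side.

For the reaction energy in the gas phase the calculation returns -15.5 kcal/mol for the oxazol-2-yl member and -13.0 kcal/mol for the 2-pyridyl member, so that the oxazol-2-yl member lies 2.5 kcal/mol lower.

The oxazol-2-yl member's reaction energy in a conductor-like polarizable continuum model of acetonitrile amounts to -13.3 kcal/mol, the 2-pyridyl member's to -11.4 kcal/mol: a difference of 1.9 kcal/mol, and the oxazol-2-yl member lies lower.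

Run the 2-pyridyl member's reaction forwards and the oxazol-2-yl member's backwards, on paper: the energy of that exchange is the 2-pyridyl member's reaction energy less the oxazol-2-yl member's.

Between the gas phase and the conductor-like model of acetonitrile the shifts in reaction energy are +2.2 kcal/mol for the oxazol-2-yl member, +1.6 kcal/mol for the 2-pyridyl member; the difference between the two changes by 0.6 kcal/mol, from +2.5 kcal/mol to +1.9 kcal/mol.

For 196 pairs from 106 reactions of the class, one reaction energy shifts by 2.7 kcal/mol and a pair's difference by 0.6 kcal/mol (median sizes); in eight pairs out of ten the difference changes by 1.0 kcal/mol at most; 140 pairs can be ranked in the gas phase, and in the conductor-like model of acetonitrile the ranking is unchanged in 120, reversed in none and lost, as too close, in 20; that count includes this pair.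

For one more pair from the class, take the difference in the conductor-like model of acetonitrile to be its value in the gas phase: within 1.0 kcal/mol of that value eight times out of ten; the ranking is kept in 120 of 140 ranked pairs; one reaction energy alone shifts by 2.7 kcal/mol in the median, at least double the 0.6 kcal/mol of a difference; the counts compare one setting with the other and give no verdict on the continuum model.

The rule, applied to this pair, misses by 0.6 kcal/mol, within the 1.0 kcal/mol allowed; in the gas phase as in the conductor-like model of acetonitrile, the lower reaction energy belongs to the oxazol-2-yl member.

How often such an estimate holds was counted on some computed cases of the class; for further cases it may hold less often.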